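What can be read off the drawing before any energy is asked for? The reactant is `C=CO[C@H:9]([CH:11]=[CH2:2])[O:8][c:6]1[cH:5][cH:4][cH:10][cH:13][cH:1]1`. C9 is a carbon with two oxygen neighbours: O8, which leads to the six-membered benzene ring at C6, and the oxygen of a vinyloxy group that takes no part in the bond changes. C9 also carries the vinyl group made of C11 and its terminal methylene C2. C5 is the ring carbon next to C6. In the product `C=CO/[CH:9]=[CH:11]\[CH2:2][C@H:5]1[C:6](=[O:8])[CH:1]=[CH:13][CH:10]=[CH:4]1` the C5-C2 bond forms and the O8-C9 bond breaks. C6-O8 rises to a double bond, C9-C11 rises to a double bond, and C11-C2 drops to a single bond. The ring is drawn in the product as a cyclohexadienone. The shape of the transition state is a chair.

What would one say from these structures alone? The forecaster reasoned that the ring's loss of its benzene character is the main cost of the step. It reasoned that the second oxygen on C9 should support positive character there as the bond to O8 stretches, and that this should ease the climb. The forecaster expected the breaking of O8-C9 to come before the forming of C5-C2. The forecaster judged that the cost to the ring should keep the transition state from lying early, and it expected a position in the middle. It also expected a single transition state to link the two ends, with nothing hidden between them.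

Which conventions have to be fixed before a number can mean anything? There are two. For the energies, energies are given in electronic energy at B3LYP-D3(BJ)/def2-SVP in the gas phase, unless something else is named, and a barrier is counted from the minimum at the reactant end of the path. For the bonds, by bond order is meant the Wiberg bond order in the IAO basis, by charge the IAO charge.

Now the walk along the path from the reactant end. The thing to look at midway is how the carbon-oxygen bond and the carbon-carbon contact stand against each other: at 50% of the stretch of the path in which the bonds change the electronic energy at B3LYP-D3(BJ)/def2-SVP in the gas phase is 29.0 kcal/mol above the minimum at the reactant end of the path, with C5-C2 at 2.39 Å (bond order 0.23), O8-C9 at 2.16 Å (0.28). Which of the two has moved further along? On the sequence, the blind forecast that O8-C9 would change before C5-C2 along the path holds: along the path C5-C2 lags behind O8-C9.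

Where is the top of the path? The transition state lies at 60% of the stretch of the path in which the bonds change. The blind forecast that the transition state would be central holds: judged by how far the bond changes have come, the transition state is central.

How high is that top? The calculation finds a barrier of 29.7 kcal/mol in electronic energy above the minimum at the reactant end of the path at B3LYP-D3(BJ)/def2-SVP in the gas phase. Does the figure depend on the method used for the energy? On the same geometries the second method yields a barrier of 37.5 kcal/mol in electronic energy above the minimum at the reactant end of the path at ωB97M-V/def2-TZVP//B3LYP-D3(BJ)/def2-SVP in the gas phase. Regarding the height, the blind forecast of 27.0 kcal/mol for the barrier in electronic energy above the minimum at the reactant end of the path at B3LYP-D3(BJ)/def2-SVP in the gas phase came out 2.7 kcal/mol too low.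

What remains to be checked is the product end, where the question is what is left of the old bond and how the new one stands: at 99% of the stretch of the path in which the bonds change the electronic energy at B3LYP-D3(BJ)/def2-SVP in the gas phase is 18.3 kcal/mol above the minimum at the reactant end of the path, with C5-C2 at 1.68 Å (bond order 0.84), O8-C9 at 2.56 Å (0.03). Is there any resting place on the way between the two ends? As for the course of the path as a whole, the blind forecast that the path would run in one stage holds: the path runs in one stage.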